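`N/[N:9]=[N:6]/[CH:5](N)N`

Three atoms, C5, N6 and H5, form the ring of reacting atoms at the saddle point of this step. In the reactant `N/[N:9]=[N:6]/[CH:5](N)N`, C5 carries two amino groups and H5, and it is bonded to N6, which is drawn with a double bond to N9. In the product `N[C-:5](N)[NH:6][N:9]=[NH2+]`, the former H5 stands on N6. The hydrogen therefore moves between two neighbouring atoms: C5-H5 breaks and N6-H5 forms, and the drawn product places a negative formal charge on C5 and a positive one on the terminal nitrogen beyond N9. The drawing also turns N6-N9 into a single bond, and the bond from N9 to the terminal nitrogen into a double bond. The whole change is `N/[N:9]=[N:6]/[CH:5](N)N>>N[C-:5](N)[NH:6][N:9]=[NH2+]`.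

The saddle point and the minima on both sides of it were optimised at B3LYP-D3(BJ)/def2-SVP in the gas phase. Every other level discussed below enters as a single point on those structures. This case allows two questions to be asked, and only for this saddle point. How much of the barrier belongs to the dispersion term? How does the barrier move when the level is changed while the structures are kept?

A convention is needed before any energy is quoted: energies are given in electronic energy at B3LYP-D3(BJ)/def2-SVP in the gas phase, unless something else is named, and a barrier is counted from the minimum at the reactant end of the path.

The dispersion term comes up with the level that carries the same name without it. The calculation gives a direct statement on that term: at B3LYP-D3(BJ)/def2-SVP, in electronic energy, the D3(BJ) dispersion term moves the barrier, counted from the minimum at the reactant end of the path, by 0.0 kcal/mol, which counts as about the same. The remaining level differs in both parts of its name from that of the optimisation. For this change the calculation finds that, in electronic energy in the gas phase, the change from B3LYP-D3(BJ)/def2-SVP to ωB97M-V/def2-TZVP//B3LYP-D3(BJ)/def2-SVP raises the barrier, counted from the minimum at the reactant end of the path, by 4.8 kcal/mol.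

With the shifts in hand, the barriers themselves can be set out for the hydrogen transfer. According to the calculation, the barrier in electronic energy above the minimum at the reactant end of the path in the gas phase, always with the saddle point and the minima on both sides as optimised at B3LYP-D3(BJ)/def2-SVP, comes to 58.8 kcal/mol at B3LYP-D3(BJ)/def2-SVP, 58.8 kcal/mol at B3LYP/def2-SVP and 63.6 kcal/mol at ωB97M-V/def2-TZVP.

The reaction energies are a separate matter, taken in the same order of levels. At the level of the optimisation the calculation gives a reaction energy of 23.4 kcal/mol in electronic energy between the minima at the two ends of the path at B3LYP-D3(BJ)/def2-SVP in the gas phase. With the dispersion term left out it gives a reaction energy of 23.4 kcal/mol in electronic energy between the minima at the two ends of the path at B3LYP/def2-SVP//B3LYP-D3(BJ)/def2-SVP in the gas phase. The last single point yields a reaction energy of 26.7 kcal/mol in electronic energy between the minima at the two ends of the path at ωB97M-V/def2-TZVP//B3LYP-D3(BJ)/def2-SVP in the gas phase.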